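One bond is drawn as new in `CC(C)(C)[C:7](=[O:1])[N-:2][N+:8]#[C:6]c1cccc(Cl)c1>>CC(C)(C)[c:7]1[o:1][c:6](-c2cccc(Cl)c2)[n:8][n:2]1`: C6-O1, which joins the carbonyl oxygen to the carbon that carries the chlorophenyl ring. No bond is drawn as breaking, and the chain C7, N2, N8, C6 stays linked throughout. What changes besides is the bonding inside that chain. C7-O1 drops to a single bond, and N2-C7 rises to a double bond. C6-N8 is drawn as a triple bond in the reactant and as a double bond in the ring. The formal charges on N2 and N8 are gone in the product, while the tert-butyl group stays on C7.

As drawn, from left to right, this step is a ring closure of an N-acyl nitrile imine to a 1,3,4-oxadiazole.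

Three questions are open. How high does the saddle point between these two structures stand? From which point on the path is that height counted? And how far does the number move when the same geometries are taken to other levels?

The setting, unless another is named: electronic energy, ωB97M-V/def2-TZVP//B3LYP-D3(BJ)/def2-SVP, the gas phase, with a barrier measured from the reactant at its lowest located minimum. The closure of C6-O1 costs a barrier of 4.9 kcal/mol at ωB97M-V/def2-TZVP//B3LYP-D3(BJ)/def2-SVP in the gas phase, in electronic energy, above the reactant at its lowest located minimum.

The step starts from a single molecule, which leaves no pair of partners to separate. The reactant enters the count in two forms: its lowest minimum, and the minimum at the reactant end of the path. What does the second of these give for the same saddle point? Here the calculation returns a barrier of 4.7 kcal/mol at ωB97M-V/def2-TZVP//B3LYP-D3(BJ)/def2-SVP in the gas phase, in electronic energy, above the minimum at the reactant end of the path.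

The next question concerns the energy method alone, with the structures held as they are. The barrier in electronic energy above the reactant at its lowest located minimum in the gas phase, always with the saddle point and the minima on both sides as optimised at B3LYP-D3(BJ)/def2-SVP, comes to 6.3 kcal/mol at B3LYP-D3(BJ)/def2-SVP, 5.5 kcal/mol at B3LYP/6-31G(d), 6.2 kcal/mol at B3LYP-D3(BJ)/def2-TZVP, 6.6 kcal/mol at ωB97X-D/def2-TZVP and 4.9 kcal/mol at ωB97M-V/def2-TZVP. Each of these can be set against the level of the geometry itself. Taking them in turn, from B3LYP-D3(BJ)/def2-SVP to B3LYP/6-31G(d)//B3LYP-D3(BJ)/def2-SVP the barrier, counted from the reactant at its lowest located minimum, moves by 0.8 kcal/mol: the two values count as about the same; both barriers are in electronic energy in the gas phase. Next, from B3LYP-D3(BJ)/def2-SVP to B3LYP-D3(BJ)/def2-TZVP//B3LYP-D3(BJ)/def2-SVP the barrier, counted from the reactant at its lowest located minimum, moves by 0.1 kcal/mol: the two values count as about the same; both barriers are in electronic energy in the gas phase. Last, from B3LYP-D3(BJ)/def2-SVP to ωB97X-D/def2-TZVP//B3LYP-D3(BJ)/def2-SVP the barrier, counted from the reactant at its lowest located minimum, moves by 0.3 kcal/mol: the two values count as about the same; both barriers are in electronic energy in the gas phase.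

Where does the step lead? The product is `CC(C)(C)[c:7]1[n:2][n:8][c:6](-c2cccc(Cl)c2)[o:1]1`, with C6-O1 closed. The step has a reaction energy of -33.4 kcal/mol at B3LYP-D3(BJ)/def2-SVP in the gas phase, in electronic energy, between the minima at the two ends of the path. It also has a reaction energy of -43.3 kcal/mol at ωB97M-V/def2-TZVP//B3LYP-D3(BJ)/def2-SVP in the gas phase, in electronic energy, between the minima at the two ends of the path.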